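What sits on the reacting atoms in `Clc1cccc([C:1]#[N+:6][O-:7])c1.N#C[C:9]#[C:5]C#N>>N#C[c:9]1[c:1](-c2cccc(Cl)c2)[n:6][o:7][c:5]1C#N`? C1 carries a chlorophenyl ring with its chlorine at the meta position and is bound to N6, and N6 is bound to O7, which bears the negative formal charge. C5 and C9 are the two ends of a carbon-carbon triple bond, and each of them carries a cyano group.

The step drawn here, read from left to right, is a 1,3-dipolar cycloaddition of a nitrile oxide to an alkyne. Partner A is `[O-:7][N+:6]#[C:1]c1cccc(Cl)c1`, which bears C1, N6 and O7, and partner B is `N#C[C:9]#[C:5]C#N`, which bears C5 and C9.

Which bonds have to form? Two bonds form, C1-C9 and O7-C5. The product is `N#C[c:5]1[o:7][n:6][c:1](-c2cccc(Cl)c2)[c:9]1C#N`, a ring of five atoms: C1, N6, O7, C5 and C9. The chlorophenyl ring stays on C1, and the cyano groups stay on C9 and C5.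

What do the structures lead one to expect? The forecaster reasoned that the two cyano groups would pull the empty pi orbital of partner B down strongly. It expected the filled pi system of partner A to donate into that orbital, and that donation should bring the barrier above the complex well down. The forecaster mistakenly thought that the carbon end of partner A would be the readier terminus for bonding to a carbon acceptor, though the nucleophilic end of a nitrile oxide is the oxygen. It expected C1-C9 to be further along than O7-C5 at the transition state, and it expected C1-C9 to be the shorter of the two.

How long are the forming bonds at the transition state? The optimised structure has 2.24 Å for C1-C9 and 2.17 Å for O7-C5 at the transition state. The guess that C1-C9 would be the shorter of the two does not hold. The forecast of 2.20 Å for C1-C9 is 0.04 Å shorter than the calculated value and counts as a hit. The forecast of 2.42 Å for O7-C5 is 0.25 Å longer than the calculated value. The new ring then has C1-C9 at 1.45 Å at the product end of the path and O7-C5 at 1.34 Å.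

The bond orders are of Wiberg's kind, in the IAO basis, at B3LYP-D3(BJ)/def2-SVP. How far has each new bond come along that scale? C1-C9 has covered 21% of the way to its product bond order at the transition state, and O7-C5 has covered 20% of the way to its product bond order. The bond order of C1-C9 at the transition state, 0.25, and that of O7-C5, 0.24, are about the same, with a synchronicity of 0.98 at the transition state for the pair. The blind forecast that C1-C9 would be further along than O7-C5 at the transition state stays open: the calculation does not settle it.

Where between the two ends of the path does this point lie? The transition state is early, and the path has a single stage.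

How high is the barrier? Unless something else is named, an energy here is an electronic energy at ωB97M-V/def2-TZVP on geometries from B3LYP-D3(BJ)/def2-SVP in the gas phase and a barrier is counted from the complex of the two partners. In the calculation the climb comes to a 15.0 kcal/mol barrier at ωB97M-V/def2-TZVP//B3LYP-D3(BJ)/def2-SVP in the gas phase, in electronic energy, above the complex of the two partners. The blind forecast of 9.5 kcal/mol for the barrier in electronic energy above the complex of the two partners at ωB97M-V/def2-TZVP//B3LYP-D3(BJ)/def2-SVP in the gas phase lies 5.5 kcal/mol under the calculated value.

What does it cost to bend each partner into shape? The electronic distortion energy of partner A at B3LYP-D3(BJ)/def2-SVP in the gas phase, 16.3 kcal/mol, is larger than that of partner B, 10.4 kcal/mol. The 16.3 kcal/mol of electronic energy to distort partner A, the 10.4 kcal/mol of electronic energy to distort partner B and the electronic interaction energy of -18.3 kcal/mol between them add up to the barrier of 8.4 kcal/mol in electronic energy above the separated molecules at B3LYP-D3(BJ)/def2-SVP in the gas phase.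

Where does the step end? The path closes with a reaction energy of -77.7 kcal/mol at ωB97M-V/def2-TZVP//B3LYP-D3(BJ)/def2-SVP in the gas phase, in electronic energy, between the minima at the two ends of the path.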